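Question: what is the barrier of the step `Clc1ccccc1[C:4]#[N+:5][O-:6].CC(=O)[C:2]#[CH:8]>>CC(=O)[c:2]1[c:4](-c2ccccc2Cl)[n:5][o:6][cH:8]1`, and which numbers can be quoted under that name?

The ring in which the bonds change has five atoms: C4, N5, O6, C8 and C2. In the drawn reactants, C4 carries the chlorophenyl ring and a triple bond to N5, which bears the formal positive charge, while O6 bears the formal negative charge. In the second molecule, a triple bond joins C2, which carries the acetyl group, to C8, which carries a hydrogen. C4-C2 is a new bond, and O6-C8 is the new bond that closes the ring. As drawn, from left to right, this step is a 1,3-dipolar cycloaddition of a nitrile oxide to an alkyne.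

How high does the saddle point stand above the two molecules? How far does that figure move with the kind of energy, and how far with the method? Unless something else is named, an energy here is an electronic energy at ωB97M-V/def2-TZVP on geometries from B3LYP-D3(BJ)/def2-SVP in the gas phase and a barrier is counted from the separated molecules. On this convention, the step has a barrier that comes to 9.5 kcal/mol in electronic energy above the separated molecules at ωB97M-V/def2-TZVP//B3LYP-D3(BJ)/def2-SVP in the gas phase.

Consider the kinds of energy in turn. Zero-point energy comes in at the start, and the step then has a barrier that comes to 10.2 kcal/mol in electronic energy with zero-point energy above the separated molecules at ωB97M-V/def2-TZVP//B3LYP-D3(BJ)/def2-SVP in the gas phase. Seen at the geometry's own level, going from electronic energy to electronic energy with zero-point energy at B3LYP-D3(BJ)/def2-SVP in the gas phase moves the barrier, counted from the separated molecules, by 0.7 kcal/mol: the two values count as about the same.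

The enthalpy of activation is the enthalpy of the saddle point minus the enthalpies of the separated reactants at the chosen temperature. For this step, the calculation arrives at a barrier that comes to 9.8 kcal/mol in enthalpy above the separated molecules at ωB97M-V/def2-TZVP//B3LYP-D3(BJ)/def2-SVP in the gas phase. Seen in the same way, going from electronic energy to enthalpy at B3LYP-D3(BJ)/def2-SVP in the gas phase moves the barrier, counted from the separated molecules, by 0.3 kcal/mol: the two values count as about the same.

Free energy comes next, and the step now faces a barrier that comes to 22.9 kcal/mol in free energy (harmonic, 1 atm) above the separated molecules at ωB97M-V/def2-TZVP//B3LYP-D3(BJ)/def2-SVP in the gas phase. The corresponding shift is this: going from electronic energy to free energy (harmonic, 1 atm) at B3LYP-D3(BJ)/def2-SVP in the gas phase raises the barrier, counted from the separated molecules, by 13.4 kcal/mol. The treatment of the low modes is a further choice, and it leads to a barrier that comes to 23.9 kcal/mol in free energy (low modes after Grimme, 1 atm) above the separated molecules at ωB97M-V/def2-TZVP//B3LYP-D3(BJ)/def2-SVP in the gas phase. Here, going from electronic energy to free energy (low modes after Grimme, 1 atm) at B3LYP-D3(BJ)/def2-SVP in the gas phase raises the barrier, counted from the separated molecules, by 14.4 kcal/mol.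

The standard state is the remaining choice. With harmonic modes, the step has a barrier that comes to 21.0 kcal/mol in free energy (harmonic, 1 M) above the separated molecules at ωB97M-V/def2-TZVP//B3LYP-D3(BJ)/def2-SVP in the gas phase. At the geometry's own level, going from electronic energy to free energy (harmonic, 1 M) at B3LYP-D3(BJ)/def2-SVP in the gas phase raises the barrier, counted from the separated molecules, by 11.5 kcal/mol. With the other treatment of the low modes, the step has a barrier that comes to 22.0 kcal/mol in free energy (low modes after Grimme, 1 M) above the separated molecules at ωB97M-V/def2-TZVP//B3LYP-D3(BJ)/def2-SVP in the gas phase. In that case, going from electronic energy to free energy (low modes after Grimme, 1 M) at B3LYP-D3(BJ)/def2-SVP in the gas phase raises the barrier, counted from the separated molecules, by 12.5 kcal/mol.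

Now the structures stay fixed and the method changes. One set of structures, the saddle point and the minima on both sides as optimised at B3LYP-D3(BJ)/def2-SVP, gives a barrier in electronic energy above the separated molecules in the gas phase of 5.6 kcal/mol at B3LYP-D3(BJ)/def2-SVP, 11.0 kcal/mol at M06-2X/6-311+G(d,p), 13.2 kcal/mol at M06-2X/def2-TZVP, 8.2 kcal/mol at PBE0-D3(BJ)/def2-TZVP and 9.5 kcal/mol at ωB97M-V/def2-TZVP. Taking each method in turn, going from B3LYP-D3(BJ)/def2-SVP to M06-2X/6-311+G(d,p)//B3LYP-D3(BJ)/def2-SVP, in electronic energy in the gas phase, raises the barrier, counted from the separated molecules, by 5.4 kcal/mol. Next, going from B3LYP-D3(BJ)/def2-SVP to M06-2X/def2-TZVP//B3LYP-D3(BJ)/def2-SVP, in electronic energy in the gas phase, raises the barrier, counted from the separated molecules, by 7.6 kcal/mol. Then, going from B3LYP-D3(BJ)/def2-SVP to PBE0-D3(BJ)/def2-TZVP//B3LYP-D3(BJ)/def2-SVP, in electronic energy in the gas phase, raises the barrier, counted from the separated molecules, by 2.6 kcal/mol.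

The path leads to the product `CC(=O)c1conc1-c1ccccc1Cl`. The step has a reaction energy that comes to -73.4 kcal/mol in electronic energy between the minima at the two ends of the path at B3LYP-D3(BJ)/def2-SVP in the gas phase. The path ends with a reaction energy that comes to -80.0 kcal/mol in electronic energy between the minima at the two ends of the path at ωB97M-V/def2-TZVP//B3LYP-D3(BJ)/def2-SVP in the gas phase.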